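`Fc1cc(F)cc(C[S:8][O:6][CH2:7][C:3]#[CH:1])c1`

Two groups decide what there is to look at here. S8 carries a benzyl group whose ring has two fluorines, both meta to the benzylic carbon, and O6 carries a propargyl group, with C7 as its methylene and C3 and C1 as its alkyne carbons. The reaction as drawn is `Fc1cc(F)cc(C[S:8][O:6][CH2:7][C:3]#[CH:1])c1>>Fc1cc(F)cc(C[S@:8]([CH:1]=[C:3]=[CH2:7])=[O:6])c1`. The step drawn here, read from left to right, is a [2,3]-sigmatropic rearrangement of a propargylic sulfenate to an allenyl sulfoxide.

In the starting material S8 has two neighbours, the benzylic carbon and O6, and a single bond joins it to O6. Another single bond joins O6 to C7, which bears two hydrogens. C7 is joined to C3, and a triple bond ties C3 to C1, the end of the chain, which bears the one alkyne hydrogen. Reading along the backbone gives S8, O6, C7, C3, C1, with sulfur at one end and the terminal alkyne carbon at the other.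

Those two ends are the atoms that become bonded: C1-S8 forms. The carbon-oxygen bond C7-O6 breaks, and the propargyl group loses its link to oxygen. O6-S8 rises to a double bond, C3-C7 rises to a double bond, and C1-C3 drops from a triple to a double bond. At the saddle point the reacting atoms form a ring of five atoms.

What is new in the product is an allene chain on sulfur, with C1 bearing S8 and its hydrogen and C7 a terminal methylene. S8 now bears oxygen, the benzylic carbon and C1, and it is drawn as a stereocentre of one defined configuration. The benzylic carbon and the fluorinated ring stay on S8 as they were.

Geometries from B3LYP-D3(BJ)/def2-SVP; on them electronic energies in the gas phase, barriers from the reactant at its lowest located minimum. This step's barrier is 25.6 kcal/mol at B3LYP/def2-SVP and 22.0 kcal/mol at B3LYP-D3(BJ)/def2-SVP: it moves by -3.6 kcal/mol. Eight of ten of the 65 steps of its class computed alike show a move between -4.0 kcal/mol and -0.8 kcal/mol, with a median of -2.3 kcal/mol: this step lies inside that span. The barrier at B3LYP/def2-SVP with the class's median added came within 1.7 kcal/mol of the barrier at B3LYP-D3(BJ)/def2-SVP in eight of ten or more of these steps: allow for as much on a next step of the class. For this step too the sum came within the allowance: 23.3 kcal/mol, 1.3 kcal/mol from its barrier at B3LYP-D3(BJ)/def2-SVP; with nothing added the two barriers lie 3.6 kcal/mol apart; this step is itself among the 65 steps counted.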